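`C/[CH:4]=[C:9](/N)[N:3](C)[C:8](=O)O`

A: Start with the ring in which the bonds change: N3, C8, C4 and C9, four reacting atoms closed into a ring at the saddle point. The reactant is `C/[CH:4]=[C:9](/N)[N:3](C)[C:8](=O)O`.
B: Read it out for me. What is bonded to what?
A: N3 carries a methyl group and the carboxyl carbon C8. N3 is also bonded to C9, which bears the amino group. C9 is double-bonded to C4, and C4 carries a methyl group.
B: And the product?
A: `C[CH:4]([C:8](=O)O)/[C:9](N)=[N:3]/C`. The carboxyl group has moved from nitrogen to carbon. N3-C8 breaks and C8-C4 forms. N3-C9 rises to a double bond, and C9-C4 drops to a single bond.
B: So C8 travels across the three-atom chain from N3 over C9 to C4, and the double bond shifts the other way. One step?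
A: One saddle point joins the two minima, yes.
B: Where do the geometries come from?
A: The saddle point and the minima on both sides were optimised at B3LYP-D3(BJ)/def2-SVP in the gas phase. Every other level is a single point on those structures.
B: Then the questions. How high is the barrier at the level of the geometries? What do the other two levels give for it? How does the energy balance of the two minima come out at each?
A: The convention before any number: barriers are counted from the minimum at the reactant end of the path; unless something else is named they are given in electronic energy, in the gas phase, at B3LYP-D3(BJ)/def2-SVP.
B: Barriers, then.
A: Taking the levels one after another, with the saddle point and the minima on both sides kept as optimised at B3LYP-D3(BJ)/def2-SVP, the barrier in electronic energy above the minimum at the reactant end of the path in the gas phase comes to 47.3 kcal/mol at B3LYP-D3(BJ)/def2-SVP, 49.9 kcal/mol at M06-2X/def2-TZVP and 48.1 kcal/mol at ωB97M-V/def2-TZVP.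
B: Now the reaction energies, in the same order.
A: For the level of the optimisation the calculation finds a reaction energy of 0.5 kcal/mol in electronic energy between the minima at the two ends of the path at B3LYP-D3(BJ)/def2-SVP in the gas phase.
B: Next level?
A: There it is a reaction energy of -0.4 kcal/mol in electronic energy between the minima at the two ends of the path at M06-2X/def2-TZVP//B3LYP-D3(BJ)/def2-SVP in the gas phase.
B: And the third?
A: The single points yield a reaction energy of -2.3 kcal/mol in electronic energy between the minima at the two ends of the path at ωB97M-V/def2-TZVP//B3LYP-D3(BJ)/def2-SVP in the gas phase.
B: What are the shifts of the barrier against the level of the geometries?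
A: In electronic energy in the gas phase, the change from B3LYP-D3(BJ)/def2-SVP to M06-2X/def2-TZVP//B3LYP-D3(BJ)/def2-SVP raises the barrier, counted from the minimum at the reactant end of the path, by 2.6 kcal/mol.
B: And for the remaining level?
A: In electronic energy in the gas phase, the change from B3LYP-D3(BJ)/def2-SVP to ωB97M-V/def2-TZVP//B3LYP-D3(BJ)/def2-SVP moves the barrier, counted from the minimum at the reactant end of the path, by 0.7 kcal/mol, which counts as about the same.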